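Look first at what sits next to the reacting atoms in `[H]/N=[CH:9]\[CH2:5][OH:2]`: the hydroxyl group O2-H2 stands on the methylene carbon C5, and C5 also carries the imine carbon C9. In `N=[C:7]=[CH2:1]` the central carbon C7 bears a nitrogen and the methylene end C1. Now compare the structure drawn on the other side, `[H]/N=[CH:9]\[O:2][CH2:5]/[C:7](=N/[H])[CH3:1]`. You can read the changes straight off. Three bonds form: C1-H2, C9-O2 and C5-C7. Two bonds break: O2-H2 and C5-C9. C1-C7 drops to a single bond. The reacting atoms form a ring of six atoms at the transition state.

What can be reasoned from these structures alone? The forecaster reasoned that O2-H2 would loosen before anything else and drive the rest. The forecaster pictured two stages under one transition state: proton and carbon-carbon bond changes, then the shift of C9 from C5 to O2. The forecaster judged that shift to be the hard part, so the transition state should sit late. The barrier should be very high with a bridged shift on top of the proton transfer.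

Now you need two conventions for the numbers. Throughout, energies are given in electronic energy at B3LYP-D3(BJ)/def2-SVP in the gas phase, unless something else is named, and a barrier is counted from the complex of the two partners. Also, by bond order is meant the Wiberg bond order in the IAO basis, by charge the IAO charge.

Where does the transition state lie? The transition state lies at 47% of the stretch of the path in which the bonds change. Take C1-H2 and C9-O2 there: at 47% of the stretch of the path in which the bonds change the electronic energy at B3LYP-D3(BJ)/def2-SVP in the gas phase is 76.9 kcal/mol above the complex of the two partners, with C1-H2 at 1.13 Å (bond order 0.83), C9-O2 at 1.85 Å (0.33), C5-C7 at 2.14 Å (0.32), O2-H2 at 1.77 Å (0.10), C5-C9 at 1.66 Å (0.65).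

How high is the climb? The calculation gives a barrier of 87.1 kcal/mol in electronic energy above the complex of the two partners at ωB97M-V/def2-TZVP//B3LYP-D3(BJ)/def2-SVP in the gas phase. Beside it stands a barrier of 76.9 kcal/mol in electronic energy above the complex of the two partners at B3LYP-D3(BJ)/def2-SVP in the gas phase. The blind forecast of 52.0 kcal/mol for the barrier in electronic energy above the complex of the two partners at B3LYP-D3(BJ)/def2-SVP in the gas phase lies 24.9 kcal/mol under the calculated value.

As for the position of that saddle point, the blind forecast that the transition state would be late does not hold: judged by how far the bond changes have come at the transition state, 55% on average (under 40% early, over 60% late), the transition state is central; the per cent of the stretch says where it lies on the way, which is another measure.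

Do the bonds change together or one after the other? The blind forecast that the path would run in two stages does not hold: along the path the bonds change in one stage. Now compare O2-H2 with C5-C9. The forecast that O2-H2 would change before C5-C9 along the path holds: along the path O2-H2 changes before C5-C9. O2-H2 reaches half of its change at 19% of the stretch of the path in which the bonds change, and C5-C9 reaches half of its change at 55% of that stretch. At C5 itself, along the path C5-C9 and C5-C7 change together.

Next, watch C5-C7 and C5-C9 once you are past the saddle point: at 77% of the stretch of the path in which the bonds change the electronic energy at B3LYP-D3(BJ)/def2-SVP in the gas phase is 35.4 kcal/mol above the complex of the two partners, with C1-H2 at 1.10 Å (bond order 0.92), C9-O2 at 1.67 Å (0.71), C5-C7 at 1.80 Å (0.81), O2-H2 at 2.01 Å (0.03), C5-C9 at 1.93 Å (0.15). At 77% of that stretch the path is not yet at its end: the energy there lies 72.0 kcal/mol above the minimum at the product end of the path. The step comes with a reaction energy of -36.6 kcal/mol in electronic energy between the minima at the two ends of the path at B3LYP-D3(BJ)/def2-SVP in the gas phase.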